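In `CC[C:7](=[CH2:6])[N-:9][N+:5]#[C:8]C>>CC[C:7]1=[N:9][N:5]=[C:8](C)[CH2:6]1`, one bond has to be made and none has to be broken outright: C8-C6 forms, joining the methylene end C6 to the carbon C8 that carries the methyl group. The neighbouring bonds are redrawn around it. N9-C7 rises to a double bond, C7-C6 drops to a single bond, and C8-N5 is drawn triple on the left and double on the right. The ethyl group stays on C7 and the methyl group stays on C8. The formal charges on N9 and N5, negative and positive in the reactant, are absent from the drawn product. That product is a neutral five-membered ring.

As drawn, from left to right, this step is a 1,5-electrocyclisation of an N-vinyl nitrile imine.

Three questions open up once the drawing is read. How high is the barrier of this step? From which point on the energy surface is it counted? And how far does the figure move when the level of theory or the medium is changed?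

Unless something else is named, an energy here is an electronic energy at ωB97M-V/def2-TZVP on geometries from B3LYP-D3(BJ)/def2-SVP in the gas phase, and a barrier is counted from the reactant at its lowest located minimum. For the step as drawn, the calculation finds a barrier in electronic energy above the reactant at its lowest located minimum at ωB97M-V/def2-TZVP//B3LYP-D3(BJ)/def2-SVP in the gas phase that comes to 14.5 kcal/mol.

That figure needs its starting point named beside it. The drawing has one reactant and no second partner, and the count begins on that one molecule. A further starting point exists in the minimum at the reactant end of the path. Counted from there, the step has a barrier in electronic energy above the minimum at the reactant end of the path at ωB97M-V/def2-TZVP//B3LYP-D3(BJ)/def2-SVP in the gas phase that comes to 14.5 kcal/mol.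

Next comes the level of theory. What does each method give for one and the same saddle point? With the saddle point and the minima on both sides kept as optimised at B3LYP-D3(BJ)/def2-SVP, the barrier in electronic energy above the reactant at its lowest located minimum in the gas phase comes to 17.8 kcal/mol at B3LYP-D3(BJ)/def2-SVP, 17.3 kcal/mol at M06-2X/6-311+G(d,p), 15.8 kcal/mol at PBE0-D3(BJ)/def2-TZVP, 18.0 kcal/mol at ωB97X-D/def2-SVP and 14.5 kcal/mol at ωB97M-V/def2-TZVP. Three comparisons with the level that produced the geometries are at hand. In the opening comparison, in electronic energy in the gas phase, the change from B3LYP-D3(BJ)/def2-SVP to M06-2X/6-311+G(d,p)//B3LYP-D3(BJ)/def2-SVP moves the barrier, counted from the reactant at its lowest located minimum, by 0.5 kcal/mol, which counts as about the same. In the second, in electronic energy in the gas phase, the change from B3LYP-D3(BJ)/def2-SVP to PBE0-D3(BJ)/def2-TZVP//B3LYP-D3(BJ)/def2-SVP lowers the barrier, counted from the reactant at its lowest located minimum, by 2.0 kcal/mol. In the third, in electronic energy in the gas phase, the change from B3LYP-D3(BJ)/def2-SVP to ωB97X-D/def2-SVP//B3LYP-D3(BJ)/def2-SVP moves the barrier, counted from the reactant at its lowest located minimum, by 0.2 kcal/mol, which counts as about the same.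

And the medium? Two solvents enter here, each through two continuum models. Going from the gas phase to a conductor-like polarizable continuum model of acetonitrile at B3LYP-D3(BJ)/def2-SVP, in electronic energy, moves the barrier, counted from the reactant at its lowest located minimum, by 0.9 kcal/mol, which counts as about the same. With the second model of that solvent, going from the gas phase to the SMD (solvation model based on density) continuum model of acetonitrile at B3LYP-D3(BJ)/def2-SVP, in electronic energy, moves the barrier, counted from the reactant at its lowest located minimum, by 0.7 kcal/mol, which counts as about the same. Turning to the other solvent, going from the gas phase to a conductor-like polarizable continuum model of toluene at B3LYP-D3(BJ)/def2-SVP, in electronic energy, moves the barrier, counted from the reactant at its lowest located minimum, by 0.5 kcal/mol, which counts as about the same. Its second model completes the set: going from the gas phase to the SMD (solvation model based on density) continuum model of toluene at B3LYP-D3(BJ)/def2-SVP, in electronic energy, moves the barrier, counted from the reactant at its lowest located minimum, by 0.2 kcal/mol, which counts as about the same.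

Where does the step lead? It ends in the ring drawn on the right. The step has a -39.3 kcal/mol reaction energy in electronic energy between the minima at the two ends of the path at B3LYP-D3(BJ)/def2-SVP in the gas phase. It also has a -50.5 kcal/mol reaction energy in electronic energy between the minima at the two ends of the path at ωB97M-V/def2-TZVP//B3LYP-D3(BJ)/def2-SVP in the gas phase.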